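We start with the frontier orbitals of the two molecules on the board, and here is the reaction as drawn: `COC(=O)[C:3](C(=O)OC)=[S+:9][O-:6].FC(F)(F)[C:7]#[CH:4]>>COC(=O)[C:3]1(C(=O)OC)[S:9][O:6][CH:4]=[C:7]1C(F)(F)F`. Partner A is `COC(=O)[C:3](=[S+:9][O-:6])C(=O)OC`, which bears C3, O6 and S9, and partner B is `[CH:4]#[C:7]C(F)(F)F`, which bears C4 and C7. As drawn, from left to right, this step is a 1,3-dipolar cycloaddition of a sulfine (a thiocarbonyl oxide) to an alkyne. One convention before we write any energy down: unless the sentence names something else, read every energy as electronic energy at ωB97M-V/def2-TZVP on geometries from B3LYP-D3(BJ)/def2-SVP in the gas phase and every barrier as measured from the complex of the two partners.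

Now the orbitals. Partner A has the HOMO of partner A at -7.5 eV at B3LYP-D3(BJ)/def2-SVP and the LUMO of partner A at -3.4 eV at B3LYP-D3(BJ)/def2-SVP. Partner B has the HOMO of partner B at -8.9 eV at B3LYP-D3(BJ)/def2-SVP and the LUMO of partner B at -0.3 eV at B3LYP-D3(BJ)/def2-SVP. Which partner gives electrons to the other? Pairing each filled orbital with the empty one across the way, we note that the gap from the HOMO of partner A to the LUMO of partner B at B3LYP-D3(BJ)/def2-SVP, 7.2 eV, is larger than the gap from the HOMO of partner B to the LUMO of partner A at B3LYP-D3(BJ)/def2-SVP, 5.5 eV. We leave that question open for now and turn to the atoms.

C3 carries two ester groups and is doubly bonded to S9, which bears a formal positive charge. O6, attached to S9, bears the formal negative charge. In partner B, C7 carries the trifluoromethyl group, C4 carries the hydrogen, and a triple bond joins them. Two bonds form: C3-C7 and O6-C4. C3-S9 drops to a single bond, and C7-C4 is a double bond in the product. Both ester groups stay on C3, and the trifluoromethyl group stays on C7. C3, S9, O6, C4 and C7 make up a ring of five atoms in the product as drawn.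

A second convention: bond orders are Wiberg bond orders in the IAO basis and charges are IAO charges, at B3LYP-D3(BJ)/def2-SVP. How long are the new bonds at the saddle point? How far has each come, and what has happened to C3-S9, C7-C4 and S9-O6? Where between the two ends of the path do we stand?

The optimised saddle point, with a single imaginary frequency of 404i cm-1, has 2.32 Å for C3-C7 and 2.09 Å for O6-C4 at the transition state. For the bonds in the making we find a bond order of 0.28 for C3-C7 and a bond order of 0.32 for O6-C4. At the same point we read a bond order of 1.29 for C3-S9, a bond order of 2.48 for C7-C4 and a bond order of 1.20 for S9-O6. On average the two forming bonds stand at 28% of their change in bond order. C3-C7 and O6-C4 are about equally far along at the transition state. This is an early transition state, and along the path the bonds change in one stage.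

Back to our orbital question: which partner has given electrons at this point? In the calculation we see a net charge of 0.00 e on partner A at the transition state and a net charge of 0.00 e on partner B at the transition state.

How high is the climb? The calculation gives a 26.6 kcal/mol barrier above the complex of the two partners, in electronic energy at ωB97M-V/def2-TZVP//B3LYP-D3(BJ)/def2-SVP in the gas phase. What does it cost to bend each partner into shape? Here the electronic distortion energy of partner B at B3LYP-D3(BJ)/def2-SVP in the gas phase, 9.7 kcal/mol, is smaller than that of partner A, 14.7 kcal/mol. And what do the bent partners get back from each other? The 14.7 kcal/mol of electronic energy to distort partner A, the 9.7 kcal/mol of electronic energy to distort partner B and the electronic interaction energy of -14.9 kcal/mol between them add up to the barrier of 9.5 kcal/mol in electronic energy above the separated molecules at B3LYP-D3(BJ)/def2-SVP in the gas phase.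

Where does the step end? Our path closes with a reaction energy of -54.1 kcal/mol between the minima at the two ends of the path, in electronic energy at ωB97M-V/def2-TZVP//B3LYP-D3(BJ)/def2-SVP in the gas phase.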